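`O=C1CC[N+:4](=[CH2:2])[N-:1]1.CN(C)C(=O)[CH:6]=[CH2:8]>>CN(C)C(=O)[C@@H:6]1[CH2:2][N:4]2CCC(=O)[N:1]2[CH2:8]1`

`O=C1CC[N+:4](=[CH2:2])[N-:1]1.COB(OC)[CH:6]=[CH2:8]>>COB(OC)[C@@H:6]1[CH2:2][N:4]2CCC(=O)[N:1]2[CH2:8]1`

Taken from left to right as drawn, each of the two reactions is a 1,3-dipolar cycloaddition of an azomethine imine to an alkene.

The single change between the two structures is the group on C6: the dimethylcarbamoyl member carries a dimethylcarbamoyl group there, bonded through its carbonyl carbon, and the dimethoxyboryl member carries a dimethoxyboryl group, bonded through boron. The left-hand side of each reaction holds two separate molecules. One is the azomethine imine, a five-membered ring in which N1 and N4 are bonded to each other; N4 bears the positive formal charge and the exocyclic methylene C2, and N1 bears the negative formal charge and is bonded to the ring carbonyl carbon. The other is the alkene, with the double bond C6-C8 and with C8 as its methylene end. The right-hand side of each reaction holds one molecule, drawn without formal charges. In both reactions C2-C6 forms and N1-C8 forms, and these two bonds close a new five-membered ring of C2, N4, N1, C8 and C6. C2-N4 drops to a single bond, and C6-C8 drops to a single bond. On each side the changed group stands directly on C6, an atom whose bonds change; on the right-hand side it is a substituent on that ring carbon.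

A reaction energy is, for both members, the difference between the separate, relaxed molecules of the two sides, left-hand side subtracted from right-hand side; the reaction energies compared come from the single level B3LYP-D3(BJ)/def2-SVP, for the gas phase; two reaction energies within 1.0 kcal/mol of each other are too close to call; otherwise the more negative one is named as the lower; reactants and products keep the structures optimised at B3LYP-D3(BJ)/def2-SVP, where their harmonic frequencies are computed as well; each free energy is that of ideal gases at 1 atm and 298.15 K; a product that is one molecule has less free motion than the two reactants had, and only the free energy counts that loss of entropy.

The reaction energies in electronic energy are -42.5 kcal/mol (the dimethylcarbamoyl member) and -41.3 kcal/mol (the dimethoxyboryl member); the dimethylcarbamoyl member's reaction energy is the lower of the two, by 1.2 kcal/mol.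

The dimethylcarbamoyl member has a reaction energy of -23.6 kcal/mol in free energy, the dimethoxyboryl member one of -22.5 kcal/mol; the difference comes to 1.1 kcal/mol, and the lower value belongs to the dimethylcarbamoyl member.

Run the dimethoxyboryl member's reaction forwards and the dimethylcarbamoyl member's backwards, on paper: the energy of that exchange is the dimethoxyboryl member's reaction energy less the dimethylcarbamoyl member's.

On going from electronic energy to free energy the reaction energy of the dimethylcarbamoyl member shifts by +18.9 kcal/mol, the one of the dimethoxyboryl member by +18.8 kcal/mol; the difference was +1.2 kcal/mol and becomes +1.1 kcal/mol: a change of 0.1 kcal/mol.

In this class, where 288 pairs of 303 reactions are counted, this change of the kind of energy shifts a reaction energy by 18.9 kcal/mol and the difference within a pair by 0.5 kcal/mol, median sizes; in eight pairs out of ten the difference changes by at most 0.9 kcal/mol; of 200 pairs with a lower member in electronic energy, that member is still the lower in free energy in 175, the other one in none, and the call is too close in 25; this pair was itself counted for the class.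

Looking ahead to the next pair of this class, the difference in electronic energy is kept as the estimate in free energy, with 0.9 kcal/mol either way covering eight cases out of ten; the lower member stays the lower in 175 of 200 pairs that can be ranked; single reaction energies are shifted at least twice as much, 18.9 kcal/mol against 0.5 kcal/mol in the median; the counts compare one setting with the other and give no verdict on the harmonic treatment.

In this pair the difference changes by 0.1 kcal/mol, within the rule's 0.9 kcal/mol; and the dimethylcarbamoyl member keeps the lower reaction energy from electronic energy to free energy.

How often such an estimate holds was counted on some computed cases of the class; for further cases it may hold less often.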